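`CC(=O)O[CH2:4][C:8]1([N+:7](=[O:5])[O-:9])CCCCC1`

Which groups sit on the reacting atoms? C4 is a methylene carbon that bears the ester oxygen of an acetate group and two hydrogens, one of them H4, and it is bonded to C8. C8 belongs to a six-membered carbon ring and carries the nitro group through N7, whose oxygens are O5 and O9; N7 has the positive formal charge and O9 the negative one. The step as drawn is `CC(=O)O[CH2:4][C:8]1([N+:7](=[O:5])[O-:9])CCCCC1>>CC(=O)O[CH:4]=[C:8]1CCCCC1.[N:7](=[O:5])[OH:9]`. The step drawn here, read from left to right, is a five-centre loss of nitrous acid from a nitroalkane.

What stands on each side? The left side holds one molecule, a nitroalkane that is also an acetate ester. The right side holds two: an enol acetate, with the ester oxygen on C4 and the ring attached through C8, and nitrous acid, in which O5 is doubly bonded to N7 and O9 carries the former H4.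

Which bonds change? H4 passes from C4 to O9, so H4-O9 is new and H4-C4 is gone. C8-N7 is also gone, and C4-C8 rises to a double bond.

What sits at C4 and C8 on the product side? C4 has the ester oxygen, one hydrogen and C8. C8 has C4 and two ring carbons.

Reaction energies are differences between the separate, relaxed molecules of the two sides; the geometries come from B3LYP-D3(BJ)/def2-SVP and stay the same at both levels; all energies are electronic energies in the gas phase. For this step the calculation gives a reaction energy of 25.7 kcal/mol at B3LYP-D3(BJ)/def2-SVP and of 21.6 kcal/mol at ωB97M-V/def2-TZVP; the shift is -4.1 kcal/mol. Over 66 counted steps of this class, the same change of level shifts the reaction energy by -5.2 kcal/mol in the median, by -6.1 kcal/mol to -4.2 kcal/mol in eight of ten; this step, one of those counted, lies over that span. For a further step in this class, the reaction energy at ωB97M-V/def2-TZVP is estimated as the one at B3LYP-D3(BJ)/def2-SVP less 5.2 kcal/mol, usually to within 1.0 kcal/mol, as far as that span reaches from the median; the margin tells how well the one level can stand in for the other in this class, not how accurate either is. Worked on this step, 25.7 kcal/mol less 5.2 kcal/mol makes 20.5 kcal/mol, where ωB97M-V/def2-TZVP gives 21.6 kcal/mol; the difference, 1.1 kcal/mol, is outside the margin.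

How often such an estimate holds was counted on some computed cases of the class; for further cases it may hold less often.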